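Note to self, bonds for this one: in `COC(OC)c1ccc[n:2][c:8]1[N:3]=[N+:4]=[N-:5]>>COC(OC)c1ccc[n:2]2[c:8]1[n:3][n:4][n:5]2` the one new bond to make is N2-N5, and nothing is drawn as breaking outright. Alongside that new bond, C8-N3 goes up in bond order and N4-N5 goes down in bond order. The reactant is `COC(OC)c1cccnc1N=[N+]=[N-]`, a pyridine ring with an azide group on the carbon next to the ring nitrogen. The product is `COC(OC)c1cccn2nnnc12`, the same atoms in a fused bicycle, so the two are isomers and one molecule does everything here. The step drawn here, read from left to right, is an azide-tetrazole ring closure.

Now the atoms one at a time. N2 is the pyridine ring nitrogen. It carries no substituent in the reactant, and C8 is one of its two ring neighbours. C8 carries the azide chain, joined through N3. As drawn, N3 is doubly bonded to N4 and N4 is doubly bonded to N5. N4 has a formal plus charge and N5 a formal minus charge. N5 is the chain end and has no other partner in the reactant.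

Next to the reacting atoms sits one substituent. The ring carbon on the other side of C8 bears a dimethoxymethyl group, a carbon with one hydrogen and two methoxy groups. None of its bonds is on the list of bonds that change. The other neighbour of N2 is a plain ring carbon with a hydrogen, and the two ring carbons beyond it also carry hydrogens.

The closure ties N5 back to N2, so the chain ends up attached at both of its ends to the pyridine part. The product has a five-membered ring of four nitrogens and one carbon, fused onto the six-membered ring. That new ring is made of N2, N3, N4, N5 and C8. The product is drawn with no formal charges, and the dimethoxymethyl group stays on its ring carbon beside C8.

What share of the change in N2-N5 is made at the saddle point, and where does this step stand among its class?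

A bond's progress is the share made of its change in Wiberg bond order from end to end of the path; the energies, electronic, in the gas phase, at B3LYP-D3(BJ)/def2-SVP, count from the minimum at the reactant end of the path. 20.3 kcal/mol is the barrier, +0.9 kcal/mol the reaction energy. The saddle point has N2-N5 at 1.99 Å (bond order 0.44). There the forming bond has come 36% of its way; in its class, 382 steps computed alike, the median is 36% and eight of ten lie between 23% and 39%: this step lies inside that span. Halved at the median of their reaction energies, +0.9 kcal/mol, these steps show a median of 25% at the saddle points of the half with the lower reaction energies and of 38% in the other half: in this class the bonds have come less far at the saddle points of the steps with the lower reaction energies; this step is of the half with the lower reaction energies. Three classes, computed alike and ordered by their median reaction energies, each with that median and, behind it, the median of how far the bonds have come at its saddle points: 78 steps of the kind a Diels-Alder reaction with an alkyne as the dienophile: -54.9 kcal/mol, 29%; 43 steps of the kind a retro-Diels-Alder loss of an alkene from a bicyclooctadiene to an arene: -10.3 kcal/mol, 50%; this step's own class, 382 steps: +0.9 kcal/mol, 36%. Eight of ten or more of the steps of this step's class keep within 13 points of its median; allow for as much on a next step of the class; less far the lower that next step's reaction energy. B3LYP-D3(BJ)/def2-SVP puts this step's reaction energy too high: on the same geometries ωB97M-V/def2-TZVP gives -4.9 kcal/mol. In electronic energy the step is therefore downhill, not uphill. At ωB97M-V/def2-TZVP the median reaction energy for this step's class would be about -5 kcal/mol in place of +0.9 kcal/mol, so over half of the steps counted for it are downhill, not uphill.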